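For the step `OC[c:6]1nc[cH:1][n:4][n:2]1.c1ccc(C[C:5]#[CH:3])nc1>>OC[c:6]1nc[cH:1][c:5](Cc2ccccn2)[cH:3]1.[N:4]#[N:2]`, how high is the barrier, and how does its quoted value depend on the kind of energy and the level of theory?

C6-C3 and C1-C5 have to form, and C6-N2 and N4-C1 have to break. In the ring of `OC[c:6]1nc[cH:1][n:4][n:2]1`, C6 carries the hydroxymethyl group and is bonded to N2, while C1 is bonded to N4, and N2 and N4 are neighbours. In `[CH:3]#[C:5]Cc1ccccn1`, C3 is the terminal alkyne carbon and C5 carries the methylene group that links it to the pyridine ring. In `OC[c:6]1[cH:3][c:5](Cc2ccccn2)[cH:1]cn1`, C3 is bonded to C6 and C5 to C1, and N2 and N4 leave as `N#N`. Does dinitrogen leave in the same kinetic step in which the new bonds form, or does an intermediate lie between? And how high is the saddle point, in each way of quoting it?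

As drawn, from left to right, this step is a Diels-Alder reaction of a triazine or pyridazine with an alkyne in which dinitrogen leaves in the same kinetic step. From the saddle point the path followed at this level leads down to the aromatic ring and dinitrogen and passes the bicyclic adduct's geometry without stopping at a minimum.

Any height needs a convention: energies are given in electronic energy at ωB97M-V/def2-TZVP//B3LYP-D3(BJ)/def2-SVP in the gas phase and a barrier is counted from the separated molecules, unless something else is named. For this saddle point the calculation finds a 20.4 kcal/mol barrier above the separated molecules, in electronic energy at ωB97M-V/def2-TZVP//B3LYP-D3(BJ)/def2-SVP in the gas phase.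

The first step away from the bare electronic energy is the zero-point energy, and with it the saddle point has a 21.8 kcal/mol barrier above the separated molecules, in electronic energy with zero-point energy at ωB97M-V/def2-TZVP//B3LYP-D3(BJ)/def2-SVP in the gas phase. Enthalpy comes next, with a 21.1 kcal/mol barrier above the separated molecules, in enthalpy at ωB97M-V/def2-TZVP//B3LYP-D3(BJ)/def2-SVP in the gas phase.

The free energy of activation is the free energy of the saddle point minus that of the starting molecules, each taken at one temperature and one standard state. The harmonic treatment of the vibrations leads to a 35.5 kcal/mol barrier above the separated molecules, in free energy (harmonic, 1 atm) at ωB97M-V/def2-TZVP//B3LYP-D3(BJ)/def2-SVP in the gas phase. A separate handling of the low modes brings a 36.3 kcal/mol barrier above the separated molecules, in free energy (low modes after Grimme, 1 atm) at ωB97M-V/def2-TZVP//B3LYP-D3(BJ)/def2-SVP in the gas phase. With the standard state changed, the harmonic treatment yields a 33.6 kcal/mol barrier above the separated molecules, in free energy (harmonic, 1 M) at ωB97M-V/def2-TZVP//B3LYP-D3(BJ)/def2-SVP in the gas phase. The low-mode treatment, at that same standard state, yields a 34.4 kcal/mol barrier above the separated molecules, in free energy (low modes after Grimme, 1 M) at ωB97M-V/def2-TZVP//B3LYP-D3(BJ)/def2-SVP in the gas phase.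

The geometries now stay fixed, and the level of theory is what varies. With the saddle point and the minima on both sides kept as optimised at B3LYP-D3(BJ)/def2-SVP, the barrier in electronic energy above the separated molecules in the gas phase comes to 15.9 kcal/mol at B3LYP-D3(BJ)/def2-SVP, 18.6 kcal/mol at M06-2X/6-311+G(d,p), 16.5 kcal/mol at M06-2X/6-31G(d), 16.9 kcal/mol at PBE0-D3(BJ)/def2-TZVP and 20.4 kcal/mol at ωB97M-V/def2-TZVP. Going from B3LYP-D3(BJ)/def2-SVP to M06-2X/6-311+G(d,p)//B3LYP-D3(BJ)/def2-SVP, in electronic energy in the gas phase, raises the barrier, counted from the separated molecules, by 2.7 kcal/mol. Beside it, going from B3LYP-D3(BJ)/def2-SVP to M06-2X/6-31G(d)//B3LYP-D3(BJ)/def2-SVP, in electronic energy in the gas phase, moves the barrier, counted from the separated molecules, by 0.6 kcal/mol: the two values count as about the same.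

The step has a reaction energy of -94.1 kcal/mol between the minima at the two ends of the path, in electronic energy at ωB97M-V/def2-TZVP//B3LYP-D3(BJ)/def2-SVP in the gas phase. The same path carries a reaction energy of -90.7 kcal/mol between the minima at the two ends of the path, in electronic energy at B3LYP-D3(BJ)/def2-SVP in the gas phase.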